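`CO[c:3]1[cH:2][cH:6]c(=O)o[cH:5]1.CS[C:9]#[C:7]C>>CO[C:3]1=[CH:2][C@H:6]2C(=O)O[C@@H:5]1[C:9](SC)=[C:7]2C`

`CO[c:3]1[cH:2][cH:6]c(=O)o[cH:5]1.CO[C:9]#[C:7]C>>CO[C:3]1=[CH:2][C@@H:6]2C(=O)O[C@H:5]1[C:9](OC)=[C:7]2C`

One class holds both reactions shown: taken from left to right as drawn, either one is a Diels-Alder reaction of a 2-pyrone with an alkyne.

Both reactions start from the same pyrone, a ring of C2, C3, C5, C6, a carbonyl carbon and the ring oxygen; C5 is bonded to the ring oxygen, C6 to the carbonyl carbon, and C3 bears a methoxy group. Beside it on the left-hand side stands an alkyne with a methyl group on C7: in the methylthio member C9 bears a methylthio group, in the methoxy member a methoxy group. The right-hand side of each reaction is one bicyclic molecule. Two bonds form, C6-C7 and C5-C9, and they link the two alkyne carbons across the pyrone ring, with C5 and C6 as the bridgehead atoms. No bond is gone outright. C6-C2 and C3-C5, double bonds on the left-hand side as drawn, drop to single bonds; C2-C3 rises to a double bond; C7-C9, a triple bond on the left-hand side, is a double bond on the right-hand side. The one group changed between the two members is the group on C9. It sits directly on an atom whose bonds change, on each side of the reaction: on an alkyne carbon on the left-hand side, and on the right-hand side on an alkene carbon bonded to C5.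

The four numbers rest on the structures optimised in the gas phase; what is compared throughout is the electronic reaction energy at B3LYP-D3(BJ)/def2-SVP; one definition serves both members: right-hand side less left-hand side, taken between the separate, relaxed molecules of the two sides; a difference of 1.0 kcal/mol or less is too close to call; above that, the lower reaction energy is the more negative or less positive one. In the gas phase the reaction energy of the methylthio member is -43.1 kcal/mol and that of the methoxy member -47.1 kcal/mol; the methoxy member's reaction energy is the lower of the two, by 4.0 kcal/mol. In a conductor-like polarizable continuum model of toluene the methylthio member shows a reaction energy of -41.8 kcal/mol, the methoxy member one of -46.1 kcal/mol, so that the methoxy member lies 4.3 kcal/mol lower. On paper, the methoxy member's reaction forwards and the methylthio member's backwards add up to an exchange, whose energy is the methoxy member's reaction energy less the methylthio member's. The methylthio member's reaction energy shifts by +1.3 kcal/mol between the gas phase and the conductor-like model of toluene; the methoxy member's shifts by +1.0 kcal/mol; the difference between the two changes by 0.3 kcal/mol, from -4.0 kcal/mol to -4.3 kcal/mol. Within the class (533 counted pairs from 315 reactions), this change of medium shifts a reaction energy by 1.1 kcal/mol and the difference within a pair by 0.3 kcal/mol, median sizes; in eight pairs out of ten the difference changes by at most 0.5 kcal/mol; of 414 pairs with a lower member in the gas phase, that member is still the lower in the conductor-like model of toluene in 395, the other one in none, and the call is too close in 19; that count includes this pair. If the pair is a new one of this class, take the difference as it stands in the gas phase and use that value in the conductor-like model of toluene: eight pairs out of ten stay within 0.5 kcal/mol; the lower member stays the lower in 395 of 414 pairs that can be ranked; one reaction energy alone shifts by 1.1 kcal/mol in the median, at least double the 0.3 kcal/mol of a difference; whether the continuum model is right in itself, these counts do not say. This pair: a change of 0.3 kcal/mol in the difference, within the 0.5 kcal/mol that covers eight pairs in ten; the methoxy member stays the lower member, in the gas phase and in the conductor-like model of toluene.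

How often such an estimate holds was counted on some computed cases of the class; for further cases it may hold less often.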